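Five reacting atoms form the ring at the saddle point of this step, and every bond that changes lies in that ring: `[N-:2]=[N+:9]=[O:4].N#CCOC(=O)[CH:8]=[CH2:3]>>N#CCOC(=O)[C@@H:8]1[O:4][N:9]=[N:2][CH2:3]1`.

As drawn, from left to right, this step is a 1,3-dipolar cycloaddition of nitrous oxide to an alkene.

Which atoms of the ring come from which molecule? Three come from nitrous oxide, `[N-:2]=[N+:9]=[O:4]`: N2, N9 and O4, joined in a chain. N2 is the end nitrogen and carries the formal negative charge, N9 is the middle nitrogen and carries the formal positive charge, and O4 is the oxygen at the other end. N2-N9 and O4-N9 are both drawn as double bonds. The remaining two atoms, C8 and C3, come from the alkene, `N#CCOC(=O)[CH:8]=[CH2:3]`, where a double bond joins them.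

What sits at these two carbons? C3 is a methylene end and bears two hydrogens. C8 bears one hydrogen and the ester group, whose carbonyl carbon is bonded directly to C8. The second oxygen of the ester carries a methylene group, and that methylene carries the cyano group. No bond of the ester group or the cyano group stands among those that change.

Which new bonds join the two molecules? Two bonds form. O4-C8 forms between the oxygen end of nitrous oxide and the carbon with the ester group. N2-C3 forms between the nitrogen end and the methylene end of the alkene.

What becomes of the double bonds already present? O4-N9 drops to a single bond, and C8-C3 drops to a single bond. N2-N9 is drawn as a double bond on both sides of the arrow.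

What is new in the product, `N#CCOC(=O)[C@H:8]1[CH2:3][N:2]=[N:9][O:4]1`? It holds a ring of five atoms, closed by O4-C8 and N2-C3, and it is drawn with no formal charge on any atom. C8 is now a stereocentre, drawn in one configuration.

Counted from the separated molecules; in this class two molecules meet at the saddle point; all at B3LYP-D3(BJ)/def2-SVP, geometries and harmonic frequencies too, as ideal gases at 298.15 K and 1 atm each. Added here are the changes in zero-point energy and thermal enthalpy and the entropy term, which is minus the temperature times the change in entropy. A correction of +11.9 kcal/mol leads from 23.5 kcal/mol in electronic energy to 35.4 kcal/mol in free energy. Two molecules become one unit at the saddle point, so free motion turns into vibration: the entropy term alone comes to +11.6 kcal/mol. Four in five of 76 counted reactions of the class show a correction from +11.7 kcal/mol to +12.3 kcal/mol, median +12.0 kcal/mol; here it lies inside that range. For a further reaction of the class: its electronic barrier plus 12.0 kcal/mol, margin 0.3 kcal/mol: enough in at least four of five counted reactions. This reaction's own sum, 35.5 kcal/mol, misses the computed 35.4 kcal/mol by 0.1 kcal/mol: inside the margin.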